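On the reacting atoms of `[CH:3]#[N+:5][CH2-:6].CC/[CH:4]=[N:7]/C>>CC[C@@H:4]1[CH:3]=[N:5][CH2:6][N:7]1C` the groups can be read straight off the drawing. C3 bears one hydrogen and a triple bond to N5, and N5 holds the formal positive charge; its other neighbour, C6, is a methylene end with the formal negative charge. In the other molecule, C4 bears one hydrogen and an ethyl group and is doubly bonded to N7, which bears a methyl group. As drawn, from left to right, this step is a 1,3-dipolar cycloaddition of a nitrile ylide to an imine. Two bonds form, C3-C4 and C6-N7, and C4-N7 drops to a single bond. The product `CC[C@@H:4]1[CH:3]=[N:5][CH2:6][N:7]1C` holds a five-membered ring. In that ring the ethyl group stays on C4, the methyl group stays on N7, and a carbon-nitrogen double bond remains between C3 and N5.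

What does this step cost? How high is the saddle point between its two ends, from which point is that height counted, and how far does the number move from one level of theory to another?

For what comes next, unless the sentence names something else, read every energy as electronic energy at ωB97M-V/def2-TZVP on geometries from B3LYP-D3(BJ)/def2-SVP in the gas phase and every barrier as measured from the separated molecules. This step has a 7.9 kcal/mol barrier at ωB97M-V/def2-TZVP//B3LYP-D3(BJ)/def2-SVP in the gas phase, in electronic energy, above the separated molecules. The separated molecules are one possible start of the count. The path itself begins at a minimum in which the two partners lie as a complex, and that minimum is a starting point of its own. The same saddle point has an 11.6 kcal/mol barrier at ωB97M-V/def2-TZVP//B3LYP-D3(BJ)/def2-SVP in the gas phase, in electronic energy, above the complex of the two partners. Two zeros now stand side by side, and the choice between them changes the number quoted for one saddle point. Counted from the complex of the two partners the barrier in electronic energy at B3LYP-D3(BJ)/def2-SVP in the gas phase is 4.6 kcal/mol higher than counted from the separated molecules. Keep basis-set superposition in mind: with a double-zeta basis, partners that sit close use each other's basis functions, so the complex and the saddle point both come out a few kcal/mol too low relative to the separated molecules.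

The second open point is the level of theory. The structures now stay fixed, and the method that assigns them their energies is what changes. One set of structures, the saddle point and the minima on both sides as optimised at B3LYP-D3(BJ)/def2-SVP, gives a barrier in electronic energy above the separated molecules in the gas phase of 6.1 kcal/mol at B3LYP-D3(BJ)/def2-SVP, 11.1 kcal/mol at B3LYP/6-31G(d), 5.7 kcal/mol at M06-2X/6-31G(d), 6.1 kcal/mol at PBE0-D3(BJ)/def2-TZVP and 7.9 kcal/mol at ωB97M-V/def2-TZVP. Each value can be set against the level on which the geometries were optimised. In the first comparison, with B3LYP-D3(BJ)/def2-SVP as the reference, B3LYP/6-31G(d)//B3LYP-D3(BJ)/def2-SVP gives a barrier, counted from the separated molecules, that is 5.0 kcal/mol higher, in electronic energy in the gas phase. In the second comparison, with B3LYP-D3(BJ)/def2-SVP as the reference, M06-2X/6-31G(d)//B3LYP-D3(BJ)/def2-SVP moves the barrier, counted from the separated molecules, by no more than 0.4 kcal/mol, in electronic energy in the gas phase: the two values count as about the same. In the third comparison, from B3LYP-D3(BJ)/def2-SVP to PBE0-D3(BJ)/def2-TZVP//B3LYP-D3(BJ)/def2-SVP the barrier, counted from the separated molecules, moves by 0.0 kcal/mol: the two values count as about the same; both barriers are in electronic energy in the gas phase.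

Where does the step lead? The step ends with a -60.9 kcal/mol reaction energy at ωB97M-V/def2-TZVP//B3LYP-D3(BJ)/def2-SVP in the gas phase, in electronic energy, between the minima at the two ends of the path. The same step shows a -54.5 kcal/mol reaction energy at B3LYP-D3(BJ)/def2-SVP in the gas phase, in electronic energy, between the minima at the two ends of the path.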